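Study note to self: start from the ring of atoms in which the bonds change. In `[CH:6]#[N+:5][NH-:1].COC[C:2](COC)=[O:7]>>COC[C:2]1(COC)[NH:1][N:5]=[CH:6][O:7]1` the reacting atoms at the saddle point form a ring of five, running C6, N5, N1, C2, O7 and back to C6.

The step drawn here, read from left to right, is a 1,3-dipolar cycloaddition of a nitrile imine to a carbonyl group.

Left side, the nitrile imine `[CH:6]#[N+:5][NH-:1]`: three heavy atoms in a row. C6 stands at one end and carries a single hydrogen. N5 stands in the middle, carries the positive formal charge and has no substituent. N1 stands at the other end, carries the negative formal charge and has one hydrogen. So the reacting ends of this molecule bear hydrogens and nothing else.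

The other molecule, `COC[C:2](COC)=[O:7]`, is a ketone, with C2 as the carbonyl carbon and O7 as its oxygen. C2 bears two identical methoxymethyl groups, each attached through its methylene carbon, and the ether oxygen sits on that methylene. No hydrogen stands on C2 itself, and O7 is bonded to C2 alone.

Now the bonds. Two bonds form: N1-C2 joins the negatively charged end of the nitrile imine to the carbonyl carbon, and C6-O7 joins the carbon end of the nitrile imine to the carbonyl oxygen. No bond breaks as drawn. O7-C2 drops to a single bond. C6-N5 is drawn triple on the left and double on the right. N5-N1 is drawn single on both sides.

Counting neighbours helps me keep this straight: C2 goes from three neighbours to four, O7 from one to two, C6 from two to three, and N1 from two to three.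

The product `COC[C:2]1(COC)[NH:1][N:5]=[CH:6][O:7]1` is a five-membered ring holding two carbons, two nitrogens and one oxygen. C2 now has four single bonds, to O7, to N1 and to the two methoxymethyl groups. N1 keeps its hydrogen, C6 keeps its hydrogen, and the drawing carries formal charges on neither nitrogen. Read round the ring of the product: C2, N1, N5, C6, O7.

Energies are electronic, at B3LYP-D3(BJ)/def2-SVP in the gas phase, counted from the complex of the two partners; how far a bond has come means the share made of its change in Wiberg bond order between the path's two ends. 9.9 kcal/mol is the barrier, -45.6 kcal/mol the reaction energy. At the saddle point C6-O7 measures 2.19 Å (bond order 0.22) and N1-C2 measures 2.07 Å (bond order 0.34). 28%: so far, on the mean, the two forming bonds have come at the saddle point; over 54 steps of the class, computed alike, the median is 26%, and the middle eight tenths run from 25% to 29%: this step lies at the upper edge of that span, within a point of its end. Of these steps the half with a reaction energy of -42.9 kcal/mol or under has its saddle points at a median of 26%, the other half at 27%: within a point of each other: in this class the two halves do not part; this step is of the more downhill half. Three classes computed alike, in the order of their median reaction energies, each with that median and with the median of how far the bonds have come at its saddle points: this step's class, 54 steps: -42.9 kcal/mol, 26%; a transfer of two hydrogens from an amine borane to an imine, 54 steps: -19.8 kcal/mol, 38%; a [2,3]-sigmatropic rearrangement of a propargylic sulfenate to an allenyl sulfoxide, 72 steps: +4.1 kcal/mol, 50%. On a next step of this step's class allow for 3 points to either side of the class's median: eight of ten or more of its steps lie within that. With the geometries unchanged, a better level, ωB97M-V/def2-TZVP, gives this step a reaction energy of -55.0 kcal/mol. At ωB97M-V/def2-TZVP the median reaction energy for this step's class would be about -51 kcal/mol in place of -42.9 kcal/mol. At ωB97M-V/def2-TZVP the median reaction energy for the [2,3]-sigmatropic rearrangement of a propargylic sulfenate to an allenyl sulfoxide would be about -4 kcal/mol in place of +4.1 kcal/mol, so over half of the steps counted for it are downhill, not uphill.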